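On the three-membered ring of `C=[C:4]1C[C:2]1(C#N)[OH:8]`, C2 carries a hydroxyl group and a cyano group, and its ring neighbour C4 carries an exocyclic methylene group; the third ring atom is a plain methylene carbon. The partner, `[NH:5]=[CH2:9]`, is the simplest imine: C9 is a methylene carbon doubly bonded to N5, and N5 bears one hydrogen. The step as drawn is `C=[C:4]1C[C:2]1(C#N)[OH:8].[NH:5]=[CH2:9]>>C=[C:4](C[C:2](C#N)=[O:8])[CH2:9][NH2:5]`.

The class of this step gathers steps that start from two molecules, drawn from a public data set and recomputed at one level, in each of which, as here, a carbon-carbon bond forms, a hydrogen-nitrogen bond forms, a carbon-carbon bond breaks, a hydrogen-oxygen bond breaks, a carbon-oxygen single bond becomes a double bond and a carbon-nitrogen double bond becomes a single bond. The sorting looks at the changing bonds and at which of them share an atom, at nothing beyond in the molecules; the members hold up to 10 non-hydrogen atoms.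

C2 and C4 are bonded directly to each other, and this ring bond is the one that goes: C2-C4 breaks and the three-membered ring opens. C9, the methylene carbon of the imine, attaches to the ring carbon that carried the exocyclic methylene group, and C9-C4 forms. On the other side of the step, O8-H8 breaks and N5-H8 forms, with the hydroxyl hydrogen ending up on the imine nitrogen. C2-O8 rises to a double bond, and C9-N5 drops to a single bond. The ring of the reacting atoms at the saddle point holds six atoms: C9, C4, C2, O8, H8 and N5. The product, `C=[C:4]([CH2:9][NH2:5])C[C:2](=[O:8])C#N`, is an open chain: C2 is now a ketone carbon bearing O8 and the cyano group, C4 now bears C9, and N5 is a primary amino nitrogen on C9.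

In this class two molecules meet at the saddle point; level, geometries and harmonic frequencies: B3LYP-D3(BJ)/def2-SVP; ideal gases, 298.15 K, 1 atm each; barriers count from the separated molecules. From electronic to Gibbs free energy a barrier adds three changes: zero-point energy, thermal enthalpy, and entropy times minus the temperature. +11.8 kcal/mol: that is the correction of this step, whose barrier is 17.3 kcal/mol in electronic energy and 29.1 kcal/mol in free energy. At the saddle point the two partners travel and tumble as one body; the free motion that is lost shows in the entropy term, +12.7 kcal/mol by itself. 129 of this class's steps give a median correction of +11.1 kcal/mol; their middle four fifths span +9.9 kcal/mol to +12.4 kcal/mol; the step told here lies inside that range. On a further step of the class add 11.1 kcal/mol to the electronic barrier and keep a margin of 1.3 kcal/mol: that held in at least four of five counted steps. For this step the sum is 28.4 kcal/mol, the computed barrier 29.1 kcal/mol: a gap of 0.7 kcal/mol, inside the margin. With the geometries unchanged, a better level, ωB97M-V/def2-TZVP, gives this step an electronic barrier of 28.2 kcal/mol.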